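`C[C:5](C)([O:3]O)[C:2](O)=[O:8]`

We begin with the one thing we change: the group on O3. In `C[C:5](C)([O:3]O)[C:2](=[O:8])O` O3 carries a hydroxy group, in `CC(C)(ON)C(=O)O` an amino group, and the rest of the skeleton is left alone. Let us draw the hydroxy case with labels, `C[C:5](C)([O:3]O)[C:2](O)=[O:8]>>C[C:5]1(C)[O:8][C:2]1(O)[O:3]O`, and read off what has to happen. O3 leaves C5 and goes over to C2, the carboxyl carbon. C5-O3 breaks, C2-O3 forms. The carbonyl oxygen O8 reaches across to C5, where C5-O8 forms and closes a three-membered ring of C5, O8 and C2. The reacting atoms C2, O3, C5 and O8 make a ring of four at the saddle point. The varied group sits directly on O3, an atom that gives up one bond and takes on another.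

What does the swap on O3 do to the height of the climb? How far has each of the two bonds at O3 come at the top, and where is the ring closure by then?

Before any energy goes on the board we fix our convention: barriers are counted from the minimum at the reactant end of the path; unless something else is named they are given in electronic energy, in the gas phase, at ωB97M-V/def2-TZVP//B3LYP-D3(BJ)/def2-SVP. The calculation tells us that going from the amino member to the hydroxy member lowers the barrier in electronic energy above the minimum at the reactant end of the path at ωB97M-V/def2-TZVP//B3LYP-D3(BJ)/def2-SVP in the gas phase by 1.9 kcal/mol, from 70.2 kcal/mol to 68.3 kcal/mol.

Now the saddle points. For anything we say on progress, bond orders are Wiberg bond orders in the IAO basis, at B3LYP-D3(BJ)/def2-SVP. We start with the bonds at O3, the atom that bears the change, and hold each against the ring closure. For the hydroxy case the calculation finds that at the transition state of the hydroxy member, C2-O3 is further along than C5-O8, and that at the transition state of the hydroxy member, C5-O3 is further along than C5-O8. In distances, C5-O8 at the transition state of the hydroxy member, 2.26 Å, is longer than C2-O3, 1.52 Å, and C5-O3 at the transition state of the hydroxy member, 2.35 Å, is longer than C5-O8, 2.26 Å.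

We turn to the amino case and ask the same things. Here C2-O3 is further along than C5-O8 at the transition state of the amino member, and at the transition state of the amino member, C5-O8 is less advanced than C5-O3. In distances, C5-O8 at the transition state of the amino member, 2.25 Å, is longer than C2-O3, 1.50 Å, and C5-O8 at the transition state of the amino member, 2.25 Å, is shorter than C5-O3, 2.37 Å.

Side by side, the calculation finds that the two members are about the same in the C2-O3 distance, the C5-O8 distance, the C5-O3 distance, the share of its change in bond order that C2-O3 has made, the share of its change in bond order that C5-O8 has made and the share of its change in bond order that C5-O3 has made, all at the transition state. On the position along the path, the transition state is late in both members.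

Where does the step end? The calculation finds that the reaction energy in electronic energy between the minima at the two ends of the path at ωB97M-V/def2-TZVP//B3LYP-D3(BJ)/def2-SVP in the gas phase for the amino member, 33.6 kcal/mol, and that for the hydroxy member, 34.5 kcal/mol, are about the same.

We close with the climbs at the level of the geometries themselves. For the amino case the calculation gives a barrier of 66.5 kcal/mol in electronic energy above the minimum at the reactant end of the path at B3LYP-D3(BJ)/def2-SVP in the gas phase for the amino member. For the hydroxy case it gives a barrier of 65.0 kcal/mol in electronic energy above the minimum at the reactant end of the path at B3LYP-D3(BJ)/def2-SVP in the gas phase for the hydroxy member.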